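Bonds to track in `O=[C:6]1[CH2:5][C:4](c2ccccc2F)=[CH:1][CH2:8][O:9]1>>O=[C:6]=[O:9].Fc1ccccc1[C:4](=[CH2:5])[CH:1]=[CH2:8]`: C5-C6 and C8-O9 are the two that break.

As drawn, from left to right, this step is a retro-hetero-Diels-Alder loss of carbon dioxide from a 3,6-dihydro-2-pyranone to a diene.

The reactant, then. `O=[C:6]1[CH2:5][C:4](c2ccccc2F)=[CH:1][CH2:8][O:9]1` is a six-membered ring made of C6, C5, C4, C1, C8 and O9. C6 is the carbonyl carbon of the ester group in the ring: it has a double bond to an exocyclic oxygen and single bonds to O9 and C5. O9 is the ring oxygen, bonded to C6 and C8. C5 and C8 are methylene carbons with two hydrogens each; C5 links C6 to C4, and C8 links C1 to O9. The one double bond of the ring is C4-C1. C1 carries one hydrogen. C4 carries no hydrogen but has the substituent, a phenyl ring with fluorine on the ortho carbon, the neighbour of the carbon bonded to C4. None of the bonds of that aryl group is among the bonds that change.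

Now the changes. C5-C6 breaks and C8-O9 breaks, and the ring opens at two places into two fragments: C6 with its two oxygens, and the four-carbon chain C5, C4, C1, C8. O9-C6 rises to a double bond, and C6 then bears two double bonds to oxygen: carbon dioxide, `O=C=O`. In the chain, C5-C4 rises to a double bond, C1-C8 rises to a double bond, and C4-C1 drops to a single bond. That gives the diene `[CH2:8]=[CH:1][C:4](=[CH2:5])c1ccccc1F`, with methylene ends at C5 and C8, the fluorophenyl group on C4 and one hydrogen on C1. No hydrogen changes its atom.

Both barriers count from the reactant at its lowest located minimum, at B3LYP-D3(BJ)/def2-SVP, with geometries and harmonic frequencies of that level, as an ideal gas at 298.15 K and 1 atm; in this class one molecule passes through the saddle point.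

From electronic to Gibbs free energy a barrier adds three changes: zero-point energy, thermal enthalpy, and entropy times minus the temperature.

A correction of -1.7 kcal/mol leads from 36.9 kcal/mol in electronic energy to 35.2 kcal/mol in free energy.

Over 491 counted reactions of the class: a median of -2.2 kcal/mol, -2.9 kcal/mol to -1.4 kcal/mol for four in five; here it lies inside that range.

What to try on a further reaction of the class: take off 2.2 kcal/mol, allow a margin of 0.8 kcal/mol; at least four cases in five stayed inside that.

For this reaction the median correction gives 34.7 kcal/mol, the computed barrier 35.2 kcal/mol: a gap of 0.5 kcal/mol, inside the margin.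

How often such an estimate holds was counted on some computed cases of the class; for further cases it may hold less often.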